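`[CH:9]#[N+:4][CH2-:7].C[C:1](C(F)F)=[O:2]`

The carbonyl carbon C1 of the ketone `C[C:1](C(F)F)=[O:2]` bears a methyl group and a difluoromethyl group, and its oxygen O2 carries no substituent. In the nitrile ylide `[CH:9]#[N+:4][CH2-:7]`, nitrogen N4 stands between C9, a terminal carbon with one hydrogen, and C7, a methylene end; N4 carries the formal positive charge and C7 the formal negative charge. Drawn with these labels, the reaction is `[CH:9]#[N+:4][CH2-:7].C[C:1](C(F)F)=[O:2]>>C[C@@:1]1(C(F)F)[CH:9]=[N:4][CH2:7][O:2]1`. The step drawn here, read from left to right, is a 1,3-dipolar cycloaddition of a nitrile ylide to a carbonyl group. The product `C[C@@:1]1(C(F)F)[CH:9]=[N:4][CH2:7][O:2]1` is a five-membered ring holding one oxygen and one nitrogen. Two bonds form: C9-C1 joins the terminal carbon of the ylide to the carbonyl carbon, and C7-O2 joins the methylene end to the carbonyl oxygen. C1-O2 drops to a single bond. The triple bond of the ylide is a double bond in the product, and the formal charges are gone. C1 now carries the methyl group, the difluoromethyl group, O2 and C9, four different groups, and is a stereocentre, drawn as a single configuration. The geometries come from B3LYP-D3(BJ)/def2-SVP and stay the same at both levels; the energies are electronic, in the gas phase; reaction energies are differences between the separate, relaxed molecules of the two sides. This step's reaction energy reads -57.2 kcal/mol at B3LYP-D3(BJ)/def2-SVP and -51.8 kcal/mol at B3LYP-D3(BJ)/def2-TZVP: a shift of +5.4 kcal/mol. Among the 51 steps counted for this class, the shift has its median at +4.8 kcal/mol; +3.8 kcal/mol to +7.0 kcal/mol holds eight of ten; this step is among those counted and lies inside that span. With a further step of this class in hand, the reaction energy at B3LYP-D3(BJ)/def2-TZVP is estimated as the one at B3LYP-D3(BJ)/def2-SVP plus 4.8 kcal/mol, give or take 2.2 kcal/mol, that span's farthest reach from its median; that margin is on the change of level alone. For this step the rule yields -57.2 kcal/mol plus 4.8 kcal/mol, that is -52.4 kcal/mol; the value computed at B3LYP-D3(BJ)/def2-TZVP is -51.8 kcal/mol, a gap of 0.6 kcal/mol, inside the margin. B3LYP-D3(BJ)/def2-TZVP puts this step's reaction energy too high: on the same geometries ωB97M-V/def2-TZVP gives -62.6 kcal/mol.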